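The bonds to make and break carry their atom labels in the drawing: `N#Cc1ccc(-c2ccc[c:5](-[c:2]3[n:3][o:4][c:9](=O)[o:1]3)c2)cc1>>N#Cc1ccc(-c2ccc[c:5]([N:3]=[C:2]=[O:1])c2)cc1.O=[C:9]=[O:4]`. As drawn, from left to right, this step is a loss of carbon dioxide from a dioxazolone to an isocyanate (the Lossen type). C5-N3 has to be made, and C5-C2, N3-O4 and C9-O1 have to be broken. On the left stands one molecule, built from three rings in a row. A benzene ring with a cyano group is joined, para to that group, by a single bond to a second benzene ring. This second ring holds the dioxazolone at C5, meta to the link between the two benzene rings. C5 bears no hydrogen, and its two neighbours in the ring are carbons that each bear one. The dioxazolone is a five-membered ring that runs C2, N3, O4, C9, O1 and back to C2. C2 is the ring carbon bonded to C5. N3 is the one ring nitrogen, bonded to C2 and O4 and bearing no hydrogen. C9 is a carbonyl carbon between the ring oxygens O4 and O1, and its carbonyl oxygen has no label. On the right stand two molecules. One is the isocyanate, with a chain of N3, C2 and O1 hanging from C5 through the new bond C5-N3. C2-O1 rises to a double bond in that chain. The other is carbon dioxide, made of C9, O4 and the unlabelled carbonyl oxygen, and O4-C9 rises to a double bond there. Both levels are run on one set of geometries, from B3LYP-D3(BJ)/def2-SVP; a reaction energy is the difference between the separate, relaxed molecules of the two sides; electronic energies in the gas phase are used throughout. For this step the calculation gives a reaction energy of -45.0 kcal/mol at B3LYP/def2-SVP and of -41.4 kcal/mol at B3LYP-D3(BJ)/def2-SVP, a shift of +3.6 kcal/mol. In this class, with 256 steps counted, the median shift is +3.5 kcal/mol, with eight of ten between +3.2 kcal/mol and +4.2 kcal/mol; this step is among those counted and lies inside that span. For a further step of this class, its reaction energy at B3LYP/def2-SVP plus 3.5 kcal/mol stands for the one at B3LYP-D3(BJ)/def2-SVP, with a margin of 0.7 kcal/mol, that span's farthest reach from its median; the margin is on the shift between the two levels alone, not on how accurate either level is. Applied to this step, the rule turns -45.0 kcal/mol into -41.5 kcal/mol (plus 3.5 kcal/mol); at B3LYP-D3(BJ)/def2-SVP the calculation gives -41.4 kcal/mol, a gap of 0.1 kcal/mol, inside the margin.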